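Notes to self, starting at the reactant end of the path, with every bond as drawn: `CC(=O)/[C:10](=[C:4](\C)[CH-:5][N+:8](C)=[CH2:6])[CH3:7]`. C10 carries the acetyl group and the methyl carbon C7, and a double bond joins C10 to C4. C4 also carries a methyl group and is bonded to C5. C5 holds the formal minus charge. N8 holds the formal plus charge, with a methyl group of its own, a bond to C5 and a double bond to the methylene carbon C6. H7 is one of the three hydrogens on C7.

The whole step as drawn: `CC(=O)/[C:10](=[C:4](\C)[CH-:5][N+:8](C)=[CH2:6])[CH3:7]>>CC(=O)[C:10](/[C:4](C)=[CH:5]\[N:8](C)[CH3:6])=[CH2:7]`. As drawn, from left to right, this step is a [1,6] shift of hydrogen from a methyl group, cis to the dipole on the far carbon of the vinyl group, to the methylene end of a vinyl azomethine ylide, giving an N-methyl-1-aminodiene.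

Reading the two sides against each other: H7-C7 breaks and H7-C6 forms. C7-C10 rises to a double bond, C10-C4 drops to a single bond, C4-C5 rises to a double bond and N8-C6 drops to a single bond. Counting along the chain from C7 through C10, C4, C5 and N8 to C6 gives six atoms, so H7 goes from one end of that chain to the other. On the right-hand side no formal charges remain: N8 is a neutral nitrogen carrying two methyl groups, C6 being one of them, and C7 is now a methylene end. The acetyl group stays on C10 throughout.

For the numbers below, energies are given in electronic energy at B3LYP-D3(BJ)/def2-SVP in the gas phase and a barrier is counted from the minimum at the reactant end of the path, unless something else is named. Likewise, bond orders are Wiberg bond orders in the IAO basis and charges are IAO charges.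

H7 has to cross from C7 to C6, and that crossing is where the open questions lie. Where does the transition state lie? The transition state comes at 43% of the stretch of the path in which the bonds change. How high is it? The climb comes out as a barrier of 3.9 kcal/mol above the minimum at the reactant end of the path, in electronic energy at B3LYP-D3(BJ)/def2-SVP in the gas phase. Next to it stands a barrier of 6.4 kcal/mol above the minimum at the reactant end of the path, in electronic energy at ωB97M-V/def2-TZVP//B3LYP-D3(BJ)/def2-SVP in the gas phase.

What do C6 and C7 hold of H7 at that point? 43% into the stretch of the path in which the bonds change, the electronic energy at B3LYP-D3(BJ)/def2-SVP in the gas phase stands at 3.9 kcal/mol above the minimum at the reactant end of the path; H7-C6 is 1.47 Å long (bond order 0.38), H7-C7 is 1.29 Å long (0.56). How does the transition state rate by bond order? The two forming and breaking bonds have made 38% of their change in bond order at the transition state, on average: by that measure (under 40% early, over 60% late) it is early; where it lies on the way, in per cent of the stretch, is another measure. The path runs in one stage.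

Then H7 again, between C6 and C7: 99% into the stretch of the path in which the bonds change, the electronic energy at B3LYP-D3(BJ)/def2-SVP in the gas phase stands at 12.2 kcal/mol below the minimum at the reactant end of the path; H7-C6 is 1.11 Å long (bond order 0.89), H7-C7 is 2.00 Å long (0.05).

Keep in mind: the point at 99% of that stretch is not the path's end: its energy stands 5.3 kcal/mol above the minimum at the product end of the path. The calculation gives a reaction energy of -17.5 kcal/mol between the minima at the two ends of the path, in electronic energy at B3LYP-D3(BJ)/def2-SVP in the gas phase.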